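I start with what is drawn. The reactant is `C[C:1](C)=[N:6][CH:7](N)[OH:4]`. C1 carries two methyl groups and is double-bonded to N6. N6 is single-bonded to C7. C7 carries a hydrogen, an amino group and the hydroxyl oxygen O4. The product is `C[C:1](C)(/[N:6]=[CH:7]/N)[OH:4]`. There O4 sits on C1, beside the two methyl groups, and the double bond lies between N6 and C7, with the amino group still on C7.

I list the bond changes. C1-O4 forms. C7-O4 breaks. C1-N6 drops to a single bond. C7-N6 rises to a double bond. The hydroxyl group moves across the nitrogen from one carbon to the other. The reacting atoms C1, N6, C7 and O4 form a ring of four atoms at the transition state.

What would one expect from the structures alone? The forecaster reasoned that a tight ring of four centres would give the oxygen poor overlap with both carbons, so it expected the barrier to be high. It thought that the amino group could push electron density toward C7 as the oxygen leaves. The forecaster argued that this push would ease the departure a little, and it expected C7-O4 to change before C1-O4. It reasoned that the oxygen should largely detach before the new bond is made. The forecaster pictured both partial bonds at like lengths at the saddle point, so it expected a central transition state. It expected a single saddle with no intermediate, a path that should run in one stage.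

Now I walk the path. I fix my conventions before any number: unless something else is named, an energy here is an electronic energy at B3LYP-D3(BJ)/def2-SVP in the gas phase, and a barrier is counted from the minimum at the reactant end of the path. I also fix what the bond measures mean: the bond orders are of Wiberg's kind, in the IAO basis and the charges are IAO charges.

I stop on the way up and look at the oxygen between its two carbons. In the calculation, at 26% of the stretch of the path in which the bonds change the electronic energy at B3LYP-D3(BJ)/def2-SVP in the gas phase is 40.7 kcal/mol above the minimum at the reactant end of the path, with C1-O4 at 2.30 Å (bond order 0.11), C7-O4 at 1.81 Å (0.64).

Where is the top? The optimised saddle point has a barrier in electronic energy above the minimum at the reactant end of the path at B3LYP-D3(BJ)/def2-SVP in the gas phase that comes to 49.5 kcal/mol. A single-point energy on the same geometry yields a barrier in electronic energy above the minimum at the reactant end of the path at ωB97M-V/def2-TZVP//B3LYP-D3(BJ)/def2-SVP in the gas phase that comes to 52.0 kcal/mol. On the height of that top, the blind forecast of 38.0 kcal/mol for the barrier in electronic energy above the minimum at the reactant end of the path at B3LYP-D3(BJ)/def2-SVP in the gas phase came out 11.5 kcal/mol too low.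

I place the saddle point on the path next. The transition state comes at 48% of the stretch of the path in which the bonds change. As to its position, the blind forecast that the transition state would be central holds: judged by how far the bond changes have come, the transition state is central.

Which oxygen bond goes when? For the old bond, C7-O4 is half changed at 41% of the stretch of the path in which the bonds change. For the new bond, C1-O4 is half changed at 58% of that stretch. Turning to the sequence: the blind forecast that C7-O4 would change before C1-O4 along the path has the numbers leaning in its favour: they put C7-O4 ahead, though not by enough on every measure for a firm call.

How many stages does the path have? The forecast that the path would run in one stage holds: the path runs in one stage.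

I finish at the product end and look again at where O4 stands relative to C1 and C7. Computed there, at 97% of the stretch of the path in which the bonds change the electronic energy at B3LYP-D3(BJ)/def2-SVP in the gas phase is 17.4 kcal/mol above the minimum at the reactant end of the path, with C1-O4 at 1.57 Å (bond order 0.86), C7-O4 at 2.34 Å (0.04).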